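`CC(C)[C:5]#[N+:8][O-:2].CS[C:6]#[C:7]C>>CS[c:6]1[c:5](C(C)C)[n:8][o:2][c:7]1C`

`CC(C)[C:5]#[N+:8][O-:2].C[C:7]#[C:6]Br>>CC(C)[c:5]1[n:8][o:2][c:7](C)[c:6]1Br`

Read from left to right, both reactions drawn here are of one class: each is a 1,3-dipolar cycloaddition of a nitrile oxide to an alkyne.

Both reactions start from the same nitrile oxide, whose chain of three atoms runs from C5 through N8 to O2: C5 carries an isopropyl group and a triple bond to N8, N8 carries the formal positive charge, and O2 carries the formal negative charge. Its partner in both is an internal alkyne with the triple bond C6-C7, and C7 carries a methyl group in both. In each reaction two bonds form: C5-C6 joins the carbon end of the nitrile oxide to the alkyne, and O2-C7 joins its oxygen end to the other alkyne carbon. No bond is drawn as breaking. The one group that differs stands on C6: the methylthio member has a methylthio group there, attached through sulfur, and the bromo member has a bromine atom. The changed group therefore sits directly on one of the two alkyne carbons that gain a bond. Each product is an isoxazole, a five-membered ring of O2, N8, C5, C6 and C7, with the isopropyl group and the methyl group retained on their carbons.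

No structure is optimised anew for either level: the geometries are those of B3LYP-D3(BJ)/def2-SVP; for either member a barrier is the height above the separated molecules; two barriers that lie 1.0 kcal/mol or less apart count as too close to call; every barrier below is an electronic energy in the gas phase.

At B3LYP-D3(BJ)/def2-SVP the barrier is 8.9 kcal/mol for the methylthio member and 10.0 kcal/mol for the bromo member; between the two lies a gap of 1.1 kcal/mol, the methylthio member being the lower.

At ωB97M-V/def2-TZVP, the methylthio member has a barrier of 13.2 kcal/mol and the bromo member one of 14.4 kcal/mol; the methylthio member's is the lower by 1.2 kcal/mol.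

The change from B3LYP-D3(BJ)/def2-SVP to ωB97M-V/def2-TZVP moves the methylthio member's barrier by +4.3 kcal/mol and the bromo member's by +4.4 kcal/mol; with its sign, as the bromo member's barrier less the methylthio member's, the gap reads +1.1 kcal/mol and then +1.2 kcal/mol: a move of 0.1 kcal/mol.

With 244 pairs of 171 reactions of this class counted, a barrier's move has a median size of 4.2 kcal/mol, a gap's move one of 0.3 kcal/mol, and eight of ten gaps move by no more than 0.8 kcal/mol; of the 130 pairs whose gap is called at B3LYP-D3(BJ)/def2-SVP, the order at ωB97M-V/def2-TZVP is the same in 113, the reverse in none and too close to call in 17; this pair is among those counted.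

Should a further pair of this class come up, carry the gap over from B3LYP-D3(BJ)/def2-SVP to ωB97M-V/def2-TZVP unchanged and allow 0.8 kcal/mol, which covers eight cases of ten; a single barrier is another matter: its median move, 4.2 kcal/mol, is at least twice the gap's, 0.3 kcal/mol; what is counted is what the change of level does to a pair's gap, not the error of either level.

Worked on this pair: a move of 0.1 kcal/mol, within the allowance of 0.8 kcal/mol; the methylthio member has the lower barrier at B3LYP-D3(BJ)/def2-SVP and at ωB97M-V/def2-TZVP alike: the order holds.

How often such an estimate holds was counted on some computed cases of the class; for further cases it may hold less often.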